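What sits on the reacting atoms? Look at the drawing: `C[C:9](C)=[CH:7][CH:6]=[O:8].CS[C:2](C)=[CH2:1]>>CS[C@:2]1(C)[O:8][CH:6]=[CH:7][C:9](C)(C)[CH2:1]1`. In the aldehyde, C9 carries two methyl groups and is double-bonded to C7, and C7 is joined to C6, which bears O8. In the other partner, C2 carries a methyl group and a methylthio group, and C1 is a bare methylene end. Two bonds form, C9-C1 and O8-C2. C7-C6 rises to a double bond, and C9-C7, C6-O8 and C1-C2 each drop to a single bond. The drawn product holds a six-membered ring.

The step drawn here, read from left to right, is a hetero-Diels-Alder reaction of a heterodiene with an alkene.

From the structures one would expect electron flow from the sulfur-bearing alkene into the aldehyde. The forecaster reasoned that the sulfur lone pair would push density onto C1, and it thought C9 would be the electrophilic end. It expected C9-C1 to begin forming first, with O8-C2 lagging. The forecaster expected one continuous descent from one saddle point, with no intermediate. It reasoned that nothing would stabilise the charge separation of a true zwitterion, a mistaken premise, since the sulfur would help stabilise the cation at C2 and the anion would be a delocalised enolate. The forecaster reasoned that an aldehyde without a catalyst should be a weak electrophile, and it expected a barrier above that of a simple unsubstituted case. The forecaster judged that the transition state would be central, since the first bond would be advanced and the carbon-oxygen bond would still be long.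

Now the path, taken from the reactant end. For the energies, unless something else is named, barriers are counted from the complex of the two partners and given in electronic energy, in the gas phase, at B3LYP-D3(BJ)/def2-SVP. The transition state computed for this step is the endo one. Endo and exo go by the alkene's methyl group here, and not by its thioether group. For the bonds, the bond orders are of Wiberg's kind, in the IAO basis.

Where do C9-C1 and O8-C2 stand on the climb? The point at 24% of the stretch of the path in which the bonds change has an electronic energy at B3LYP-D3(BJ)/def2-SVP in the gas phase of 21.6 kcal/mol above the complex of the two partners, with 2.14 Å for C9-C1 (bond order 0.32), 2.63 Å for O8-C2 (0.08).

Where on that stretch does the transition state lie? The transition state comes at 34% of the stretch of the path in which the bonds change. The blind forecast that the transition state would be central does not hold: judged by how far the bond changes have come at the transition state, 34% on average (under 40% early, over 60% late), the transition state is early; the per cent of the stretch says where it lies on the way, which is another measure.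

How high is the climb, and how much of that height rests on one method? The climb comes out as a barrier of 27.2 kcal/mol at ωB97M-V/def2-TZVP//B3LYP-D3(BJ)/def2-SVP in the gas phase, in electronic energy, above the complex of the two partners. The path's own saddle point has a barrier of 23.8 kcal/mol at B3LYP-D3(BJ)/def2-SVP in the gas phase, in electronic energy, above the complex of the two partners. The blind forecast of 25.0 kcal/mol for the barrier in electronic energy above the complex of the two partners at B3LYP-D3(BJ)/def2-SVP in the gas phase proved 1.2 kcal/mol too high, which counts as a hit.

Do C9-C1 and O8-C2 change as a pair, or one after the other? The blind forecast that C9-C1 would change before O8-C2 along the path holds: along the path C9-C1 changes before O8-C2.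

And is there any intermediate stop along the way, or only one stage? The forecast that the path would run in one stage holds: the path has a single stage.

What has become of O8-C2 further along the path? The point at 49% of the stretch of the path in which the bonds change has an electronic energy at B3LYP-D3(BJ)/def2-SVP in the gas phase of 20.6 kcal/mol above the complex of the two partners, with 1.69 Å for C9-C1 (bond order 0.80), 2.42 Å for O8-C2 (0.25).

At 49% of that stretch the path is not yet at its end: the energy there lies 39.2 kcal/mol above the minimum at the product end of the path. The whole path has a reaction energy of -18.6 kcal/mol at B3LYP-D3(BJ)/def2-SVP in the gas phase, in electronic energy, between the minima at the two ends of the path.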